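`[CH2:9]=[CH2:7].N[CH2:3][NH2:6]`

Six atoms make up the ring at the saddle point: C3, H3, C7, C9, H6 and N6. Reading the two sides of the step tells me what that ring is for. The molecule `N[CH2:3][NH2:6]` has one carbon, C3, carrying two amino groups, and `[CH2:9]=[CH2:7]` is a plain alkene with two methylene ends. One hydrogen leaves C3, another leaves the nitrogen N6, and the alkene takes up both, one on each carbon. No other reagent enters the equation: one molecule simply hands two hydrogens to the other.

Bond by bond, H3-C7 forms and H6-C9 forms. C3-H3 breaks and N6-H6 breaks. C3-N6 rises to a double bond, and C7-C9 drops to a single bond. The products are ethane, `CC`, and `[H]/[N:6]=[CH:3]\N`, in which C3 still carries one amino group.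

The saddle point and the minima on both sides were optimised at B3LYP-D3(BJ)/def2-SVP, and every other level here is a single point on those geometries. As someone who plans reactions, I have three plain questions. How high is the barrier? What does each of the other levels give for it on these same structures? And what does each level give for the energy of the whole step?

Here energies are given in electronic energy at B3LYP-D3(BJ)/def2-SVP in the gas phase, unless something else is named, and a barrier is counted from the separated molecules. For the saddle point, the optimisation level itself gives a barrier of 33.1 kcal/mol in electronic energy above the separated molecules at B3LYP-D3(BJ)/def2-SVP in the gas phase. Next comes a barrier of 37.0 kcal/mol in electronic energy above the separated molecules at B3LYP/def2-SVP//B3LYP-D3(BJ)/def2-SVP in the gas phase. A further single point on the same structures yields a barrier of 42.5 kcal/mol in electronic energy above the separated molecules at M06-2X/def2-TZVP//B3LYP-D3(BJ)/def2-SVP in the gas phase. The last one yields a barrier of 43.6 kcal/mol in electronic energy above the separated molecules at ωB97M-V/def2-TZVP//B3LYP-D3(BJ)/def2-SVP in the gas phase.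

Now the whole step, with ethane and its partner on one side and the two starting molecules on the other. The optimisation level delivers a reaction energy in electronic energy between the separate, relaxed molecules of the two sides at B3LYP-D3(BJ)/def2-SVP in the gas phase that comes to -21.6 kcal/mol. Next stands a reaction energy in electronic energy between the separate, relaxed molecules of the two sides at B3LYP/def2-SVP//B3LYP-D3(BJ)/def2-SVP in the gas phase that comes to -21.8 kcal/mol. The third entry is a reaction energy in electronic energy between the separate, relaxed molecules of the two sides at M06-2X/def2-TZVP//B3LYP-D3(BJ)/def2-SVP in the gas phase that comes to -18.5 kcal/mol. The fourth is a reaction energy in electronic energy between the separate, relaxed molecules of the two sides at ωB97M-V/def2-TZVP//B3LYP-D3(BJ)/def2-SVP in the gas phase that comes to -18.8 kcal/mol.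

Back to the barrier, and to how far each level stands from the level of the geometry. What does the dispersion term do to it? At B3LYP-D3(BJ)/def2-SVP, in electronic energy, the D3(BJ) dispersion term lowers the barrier, counted from the separated molecules, by 3.9 kcal/mol. Two shifts remain, one for each of the last two single points. Going from B3LYP-D3(BJ)/def2-SVP to M06-2X/def2-TZVP//B3LYP-D3(BJ)/def2-SVP, in electronic energy in the gas phase, raises the barrier, counted from the separated molecules, by 9.4 kcal/mol. And for the final single point, going from B3LYP-D3(BJ)/def2-SVP to ωB97M-V/def2-TZVP//B3LYP-D3(BJ)/def2-SVP, in electronic energy in the gas phase, raises the barrier, counted from the separated molecules, by 10.5 kcal/mol.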